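The forecaster pictured a ketene adding across the carbonyl group of an aldehyde, in a cycloaddition that would close a lactone ring. Partner A is `[CH2:9]=[C:7]=O`, which bears C7 and C9, and partner B is `COC(=O)OC[CH:2]=[O:4]`, which bears C2 and O4. The drawn product joins C9 to C2 and C7 to O4, so a ring closes through these four atoms, and C2 carries a methylene group that bears the carbonate.

The forecaster reasoned that the central ketene carbon C7 should be strongly electrophilic and that the carbonyl oxygen O4 should attack it first. The C9-C2 bond was expected to lag and to close subsequently along the same path, and C7-O4 should therefore be the shorter of the two contacts at the transition state. The forecaster reasoned that the carbonate-bearing group should make C2 a better acceptor and O4 a slightly poorer nucleophile, and it judged the net effect to be small. The forecaster argued that two neutral closed-shell partners would have to separate charge on the way to the transition state, and that the barrier should resemble that of an unactivated aldehyde with the parent ketene. The forecaster concluded that the transition state should be central overall, given the lead of one bond over the other and the expected height of the climb.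

The optimised transition-state structure has C7-O4 at 1.77 Å at the transition state. The forecast of 1.80 Å for C7-O4 was 0.03 Å too long, which counts as a hit. The carbon-carbon contact appears as C9-C2 at 2.23 Å. The forecast of 2.30 Å for C9-C2 was 0.07 Å too long, which counts as a hit. For comparison, the closed ring has C9-C2 at 1.54 Å at the product end of the path and C7-O4 at 1.37 Å.

Next comes the question of how far each bond has changed. The bond orders are of Wiberg's kind, in the IAO basis and the charges are IAO charges, at B3LYP-D3(BJ)/def2-SVP. The new contacts appear as C9-C2 with a bond order of 0.39 at the transition state and C7-O4 with a bond order of 0.45, and the bonds within the partners stand as C9-C7 with a bond order of 1.37 and C2-O4 with a bond order of 1.40. C9-C2 stands at 39% of its change in bond order, and C7-O4 stands at 44% of its change in bond order. On average the two forming bonds stand at 41% of their change in bond order, and the structure has a synchronicity of 0.94 at the transition state. The path runs in one stage, and at the transition state, C7-O4 and C9-C2 are about equally far along. The blind forecast that the transition state would be central holds: the transition state is central.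

What remains is the energy of the step. Energies are given in enthalpy at ωB97M-V/def2-TZVP//B3LYP-D3(BJ)/def2-SVP in the gas phase, unless something else is named, and a barrier is counted from the complex of the two partners. Between its two ends the step has a reaction energy in enthalpy between the minima at the two ends of the path at ωB97M-V/def2-TZVP//B3LYP-D3(BJ)/def2-SVP in the gas phase that comes to -25.3 kcal/mol. On the orbital side, the gap from the HOMO of partner B to the LUMO of partner A at B3LYP-D3(BJ)/def2-SVP, 6.3 eV, is larger than the gap from the HOMO of partner A to the LUMO of partner B at B3LYP-D3(BJ)/def2-SVP, 5.7 eV. Splitting the transition state into its two partners gives a further view of the climb: the 20.5 kcal/mol of electronic energy to distort partner A, the 8.3 kcal/mol of electronic energy to distort partner B and the electronic interaction energy of -7.7 kcal/mol between them add up to the barrier of 21.1 kcal/mol in electronic energy above the separated molecules at B3LYP-D3(BJ)/def2-SVP in the gas phase. From the complex, the calculation arrives at a 30.3 kcal/mol barrier in enthalpy above the complex of the two partners at ωB97M-V/def2-TZVP//B3LYP-D3(BJ)/def2-SVP in the gas phase. The blind forecast of 28.0 kcal/mol for the barrier in enthalpy above the complex of the two partners at ωB97M-V/def2-TZVP//B3LYP-D3(BJ)/def2-SVP in the gas phase was 2.3 kcal/mol too low.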